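Let me read the drawing. `[CH:1]1=[CH:6][C@H:5](Cc2ccccc2)[CH2:9]1` and `[CH:1]1=[CH:6][C@H:5](c2ccoc2)[CH2:9]1` each have a four-membered ring with one double bond. That ring is the same in both. One group differs, and it stands on C5, a saturated ring carbon. In the benzyl member a methylene carbon stands between C5 and a benzene ring. In the 3-furyl member a furan ring is bonded straight to C5.

Now the reaction: `c1ccc(C[C@H:5]2[CH:6]=[CH:1][CH2:9]2)cc1>>c1ccc(C/[CH:5]=[CH:6]/[CH:1]=[CH2:9])cc1`. C5-C9 breaks. C5-C6 rises to a double bond. C1-C9 rises to a double bond. C6-C1 drops to a single bond. The ring opens to a chain with two double bonds. I note the position: the varied group sits on an atom that loses a bond.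

What would one expect from this alone? The forecaster reasoned that the furan ring could line up with the new pi system at C5 and C6 as C5 flattens. It reasoned that the transition state would then share some of the conjugation of the product. The forecaster expected no such help in the reactant, where saturated C5 would insulate the furan. The forecaster thought the methylene of the benzyl member would cut off any such conjugation. It reasoned that this group would act as a plain alkyl chain. The forecaster expected the lower barrier for the 3-furyl member. It also guessed a size for the gap.

Unless something else is named, an energy here is an electronic energy at ωB97M-V/def2-TZVP on geometries from B3LYP-D3(BJ)/def2-SVP in the gas phase, and a barrier is counted from the reactant at its lowest located minimum. On direction, the blind forecast that the 3-furyl member would have the lower barrier holds: the barrier in electronic energy above the reactant at its lowest located minimum at ωB97M-V/def2-TZVP//B3LYP-D3(BJ)/def2-SVP in the gas phase for the 3-furyl member, 31.8 kcal/mol, is lower than that for the benzyl member, 35.7 kcal/mol. The blind forecast of 2.5 kcal/mol for the gap by which the 3-furyl member would lie below the other, both barriers taken in electronic energy above the reactant at its lowest located minimum at ωB97M-V/def2-TZVP//B3LYP-D3(BJ)/def2-SVP in the gas phase, came out 1.4 kcal/mol too small, which counts as a hit.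

I fix the effect of the one change as a single difference: the barrier in electronic energy above the reactant at its lowest located minimum at ωB97M-V/def2-TZVP//B3LYP-D3(BJ)/def2-SVP in the gas phase of the 3-furyl member lies 3.9 kcal/mol below that of the benzyl member.

Next I look at each transition state. The varied group sits on C5. The bond to ask about is C5-C9, the one that breaks at that carbon. In the optimised structures, C5-C9 at the transition state of the benzyl member, 2.15 Å, and that bond at the transition state of the 3-furyl member, 2.14 Å, are about the same.

I want the place of the saddle point on the path too. Bond orders are Wiberg bond orders in the IAO basis, at B3LYP-D3(BJ)/def2-SVP. The transition state is central in both members.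

Where does each step end? Each member ends as an open chain with its group on C5, and C9 is now a methylene end. The reaction energy in electronic energy between the separate, relaxed molecules of the two sides at ωB97M-V/def2-TZVP//B3LYP-D3(BJ)/def2-SVP in the gas phase for the 3-furyl member, -12.5 kcal/mol, is lower than that for the benzyl member, -9.8 kcal/mol.

One comparison of the two barriers remains. The barrier in electronic energy above the reactant at its lowest located minimum at B3LYP-D3(BJ)/def2-SVP in the gas phase for the benzyl member, 33.4 kcal/mol, is higher than that for the 3-furyl member, 27.8 kcal/mol.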